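Two bonds have to be made here, and we write them against the step as drawn, `[N-:9]=[N+:5]=[O:8].COC[C:1]1=[CH:3]CCCC1>>COC[C@@:1]12CCCC[C@@H:3]1[N:9]=[N:5][O:8]2`: O8-C1 forms and N9-C3 forms. As drawn, no bond breaks outright; O8-N5 drops to a single bond and C1-C3 drops to a single bond. Let us look at the board for a moment. C1 and C3 are neighbours in a carbon ring of six atoms, C1 carries the methoxymethyl group and C3 carries a hydrogen. So the oxygen end of the small molecule goes to the substituted carbon, and the nitrogen end goes to its neighbour. N5 stays between O8 and N9 in the product, bonded to both. As drawn, from left to right, this step is a 1,3-dipolar cycloaddition of nitrous oxide to an alkene.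

At the saddle point, the reacting atoms O8, N5, N9, C3 and C1 form a ring of five atoms. We have this saddle point and the minima on both sides optimised at B3LYP-D3(BJ)/def2-SVP, and every other level we use is a single point on those geometries. Three questions go on the board. How high is the barrier at the level that found the geometry? What does each of the other levels give for it? And how far does each of those numbers lie from the one we begin with?

Here the level is B3LYP-D3(BJ)/def2-SVP in the gas phase, energies are told in electronic energy and a barrier is measured from the separated molecules, save where something else is named. We begin the column of barriers with a barrier that comes to 24.3 kcal/mol above the separated molecules, in electronic energy at B3LYP-D3(BJ)/def2-SVP in the gas phase. Beside it we write a barrier that comes to 31.0 kcal/mol above the separated molecules, in electronic energy at B3LYP/def2-SVP//B3LYP-D3(BJ)/def2-SVP in the gas phase. Moving on to the next name on our list, we have a barrier that comes to 28.1 kcal/mol above the separated molecules, in electronic energy at PBE0-D3(BJ)/def2-TZVP//B3LYP-D3(BJ)/def2-SVP in the gas phase. The column closes with a barrier that comes to 29.1 kcal/mol above the separated molecules, in electronic energy at ωB97X-D/6-311+G(d,p)//B3LYP-D3(BJ)/def2-SVP in the gas phase.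

Now for the two ends of the step, taken in the same order of levels. We open this second column with a reaction energy of -9.0 kcal/mol between the separate, relaxed molecules of the two sides, in electronic energy at B3LYP-D3(BJ)/def2-SVP in the gas phase. Under it goes a reaction energy of -3.6 kcal/mol between the separate, relaxed molecules of the two sides, in electronic energy at B3LYP/def2-SVP//B3LYP-D3(BJ)/def2-SVP in the gas phase. The next line carries a reaction energy of -10.3 kcal/mol between the separate, relaxed molecules of the two sides, in electronic energy at PBE0-D3(BJ)/def2-TZVP//B3LYP-D3(BJ)/def2-SVP in the gas phase. On the bottom line we put a reaction energy of -11.9 kcal/mol between the separate, relaxed molecules of the two sides, in electronic energy at ωB97X-D/6-311+G(d,p)//B3LYP-D3(BJ)/def2-SVP in the gas phase.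

That leaves our third question, and we return to the barriers. What does the dispersion term do to the saddle point's height? At B3LYP-D3(BJ)/def2-SVP, in electronic energy, the D3(BJ) dispersion term lowers the barrier, counted from the separated molecules, by 6.7 kcal/mol. How far does the next level on our list lie from the geometry's own? In electronic energy in the gas phase, the change from B3LYP-D3(BJ)/def2-SVP to PBE0-D3(BJ)/def2-TZVP//B3LYP-D3(BJ)/def2-SVP raises the barrier, counted from the separated molecules, by 3.8 kcal/mol. And the remaining level? In electronic energy in the gas phase, the change from B3LYP-D3(BJ)/def2-SVP to ωB97X-D/6-311+G(d,p)//B3LYP-D3(BJ)/def2-SVP raises the barrier, counted from the separated molecules, by 4.8 kcal/mol.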